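`[CH:7]#[N+:3][CH2-:4].C[C:5](C)=[N:1]C(F)(F)F>>C[C:5]1(C)[CH:7]=[N:3][CH2:4][N:1]1C(F)(F)F`

`C[C:7]#[N+:3][CH2-:4].C[C:5](C)=[N:1]C(F)(F)F>>C[C:7]1=[N:3][CH2:4][N:1](C(F)(F)F)[C:5]1(C)C`

The pair shown is made of two reactions of a single class: each time, from left to right as drawn, a 1,3-dipolar cycloaddition of a nitrile ylide to an imine.

Same in the hydrogen member and the methyl member: the imine on the left-hand side, with two methyl groups on C5 and a trifluoromethyl group on N1. Beside it stands the nitrile ylide, a chain of C7, N3 and C4, drawn with a carbon-nitrogen triple bond on the C7 side, a positive charge on N3 and a negative charge on C4, the methylene end. The right-hand side of each reaction is one molecule, a five-membered ring with no formal charges. Two bonds are new there: C7-C5 forms and C4-N1 forms. C5-N1 drops to a single bond. The triple bond of the ylide is drawn as a double bond on the right-hand side, and the charges on N3 and C4 are gone. No pair of bonded atoms comes apart altogether. The one group that differs sits on C7: the hydrogen member has a hydrogen atom there, the methyl member a methyl group. C7 is an atom whose bonds change, so on both sides the group stands directly on such an atom: at the end of the ylide on the left-hand side, and on the ring carbon bonded to C5 on the right-hand side.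

Neither the level nor the medium changes: each number is a reaction energy at B3LYP-D3(BJ)/def2-SVP in the gas phase; the same structures, optimised at B3LYP-D3(BJ)/def2-SVP, are used for both kinds of energy, and the harmonic frequencies come from that level; which member has the lower, that is the more negative, reaction energy is said only for differences above 1.0 kcal/mol; either member's reaction energy is a difference between the separate, relaxed molecules of the two sides: right-hand side less left-hand side; free energy is meant at 298.15 K, with each molecule as an ideal gas at 1 atm; a product that is one molecule has less free motion than the two reactants had, and only the free energy counts that loss of entropy.

Taken in electronic energy, the reaction energy is -63.1 kcal/mol in the hydrogen member's case and -65.0 kcal/mol in the methyl member's; the two differ by 1.9 kcal/mol, with the methyl member the lower.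

For the reaction energy in free energy the calculation returns -43.1 kcal/mol for the hydrogen member and -44.7 kcal/mol for the methyl member; the methyl member's reaction energy is the lower of the two, by 1.6 kcal/mol.

The difference, the methyl member's reaction energy less the hydrogen member's, is itself a reaction energy: that of a formal exchange, the methyl member's reaction run forwards and the hydrogen member's run backwards.

Between electronic energy and free energy the shifts in reaction energy are +20.0 kcal/mol for the hydrogen member, +20.3 kcal/mol for the methyl member; that takes the difference from -1.9 kcal/mol to -1.6 kcal/mol: a change of 0.3 kcal/mol.

For 41 counted pairs from 41 reactions of the class, 0.3 kcal/mol is the median size of a difference's change, 19.2 kcal/mol that of a reaction energy's shift; in eight pairs out of ten the change is 0.5 kcal/mol or less; ranking is possible in electronic energy for 35 pairs: in free energy the ranking comes out the same in 32, opposite in none, too close to call in 3; this pair was itself counted for the class.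

For one more pair from the class, the difference in free energy can be put equal to the one in electronic energy, a rule that is off by 0.5 kcal/mol or less eight times out of ten; of the 35 ranked pairs the ranking survives in 32; one reaction energy alone shifts by 19.2 kcal/mol in the median, at least double the 0.3 kcal/mol of a difference; the 0.5 kcal/mol reflects how the differences scatter, not how accurate the harmonic treatment is.

Held against that rule, this pair's difference changes by 0.3 kcal/mol, within the rule's 0.5 kcal/mol; and the methyl member keeps the lower reaction energy from electronic energy to free energy.

How often such an estimate holds was counted on some computed cases of the class; for further cases it may hold less often.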